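Given `C1C/C(C(=O)c2ccc[c:6](c12)[O-:3])=C\c1ccccn1.[Br:2][CH2:4]C=C>>c1c2c(CC/C(=C\c3ncccc3)C2=O)[c:6]([O:3][CH2:4]C=C)cc1.[Br-:2]`, the forecaster reasoned that O3 would attack C4 from the side opposite the bromine. In kind, the step is a halide displacement at carbon by an aryloxide.

Read as a drawing, the substrate carries its negative charge on O3, and O3 sits on ring carbon C6. C4 is the methylene carbon of the allyl bromide, and it bears the bromine. In the product, C4 is bonded to O3 and bromide stands alone as an anion. So O3-C4 forms and C4-Br2 breaks. The ring ketone and the pyridine ring appear on both sides of the arrow.

The forecaster reasoned that the anion would be a strong nucleophile and that bromide would leave readily. It expected the ring to spread the charge of O3 and the oxygen to stay reasonably nucleophilic. The forecaster argued that the vinyl group next to C4 would help at the saddle point and bring the barrier below that of a simple primary bromide. It reasoned that contacts between the oxygen and the allyl hydrogens would steady the reactants and add to the barrier. From these effects the forecaster inferred a figure for the free energy barrier. The forecaster assumed an exergonic step and expected a transition state somewhat early to central. It expected the carbon-bromine bond to be stretched there and the forming carbon-oxygen bond to be well over its final length.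

Now for the calculation. The neural network potential OrbMol v2 gave energies and coordinates. The zero is the partners' complex, in gas-phase free energy (1 atm, 298 K, low modes after Grimme), except where stated.

For this step the computation finds a barrier that comes to 11.3 kcal/mol. The blind forecast of 13.0 kcal/mol for the barrier lies 1.7 kcal/mol over the calculated value. The barrier is that of one initial conformer.

Next comes the electronic picture of the saddle point. Charges and Wiberg bond orders stem from GFN2-xTB. Between the two reactants, the substrate has given up charge at the transition state, and the allyl bromide has taken up charge at the saddle point. The bonds around O3 and C4 carry an O3-C4 bond order of 0.26 in the transition structure, a C4-Br2 bond order of 0.49 and a C6-O3 bond order of 1.31.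

A chemist reading the geometry turns to the distances. For the bond that breaks, the calculation reports a C4-Br2 distance of 1.98 Å at the path's start and a C4-Br2 distance of 2.44 Å in the transition structure. The guess of 2.33 Å for C4-Br2 is 0.11 Å shorter than the calculated value. For the bond that forms, the optimised structures show an O3-C4 separation of 1.44 Å at the path's end and an O3-C4 distance of 2.10 Å at the saddle point. The forecast of 2.03 Å for O3-C4 is 0.07 Å shorter than the calculated value. The potential imitates ωB97M-V in def2-TZVPD.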